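`O=[C:7]1[CH2:5][C:9](c2ccccc2F)=[CH:4][CH2:6][O:3]1`

Two bonds of the ring have to break, C5-C7 and C6-O3, and no atoms that stand apart in the reactant become bonded. The remaining changes happen along bonds that already exist. C5-C9 rises to a double bond, C4-C6 rises to a double bond, O3-C7 rises to a double bond, and C9-C4 drops to a single bond. The reactant `O=C1CC(c2ccccc2F)=CCO1` has a six-membered ring. In the labelled drawing, `O=[C:7]1[CH2:5][C:9](c2ccccc2F)=[CH:4][CH2:6][O:3]1`, C7 carries the exocyclic oxygen, C9 carries the fluorophenyl group, and the ring oxygen O3 links C7 to C6. C7 and its two oxygens leave as `O=C=O`, and the four carbons C5, C9, C4 and C6 remain as the chain of `C=CC(=C)c1ccccc1F`.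

The step drawn here, read from left to right, is a retro-hetero-Diels-Alder loss of carbon dioxide from a 3,6-dihydro-2-pyranone to a diene.

How high does the saddle point between these structures lie? From which minimum is that height counted? How far does the number move when the electronic structure treatment is exchanged on unchanged geometries, and when a continuum medium is added?

Unless something else is named, an energy here is an electronic energy at ωB97M-V/def2-TZVP on geometries from B3LYP-D3(BJ)/def2-SVP in the gas phase, and a barrier is counted from the reactant at its lowest located minimum. The step carries a barrier in electronic energy above the reactant at its lowest located minimum at ωB97M-V/def2-TZVP//B3LYP-D3(BJ)/def2-SVP in the gas phase that comes to 42.9 kcal/mol.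

The reactant is one molecule, so there are no separated partners and no complex to choose between. The path traced from the saddle point has an end of its own on the reactant side, and the calculation also reports a barrier in electronic energy above the minimum at the reactant end of the path at ωB97M-V/def2-TZVP//B3LYP-D3(BJ)/def2-SVP in the gas phase that comes to 41.8 kcal/mol.

The next variable is the electronic structure treatment. With the saddle point and the minima on both sides kept as optimised at B3LYP-D3(BJ)/def2-SVP, the barrier in electronic energy above the reactant at its lowest located minimum in the gas phase comes to 36.9 kcal/mol at B3LYP-D3(BJ)/def2-SVP, 34.0 kcal/mol at B3LYP-D3(BJ)/def2-TZVP, 40.8 kcal/mol at ωB97X-D/6-311+G(d,p) and 42.9 kcal/mol at ωB97M-V/def2-TZVP. Each shift is read against the level that produced the structures. Going from B3LYP-D3(BJ)/def2-SVP to B3LYP-D3(BJ)/def2-TZVP//B3LYP-D3(BJ)/def2-SVP, in electronic energy in the gas phase, lowers the barrier, counted from the reactant at its lowest located minimum, by 2.9 kcal/mol. Likewise, going from B3LYP-D3(BJ)/def2-SVP to ωB97X-D/6-311+G(d,p)//B3LYP-D3(BJ)/def2-SVP, in electronic energy in the gas phase, raises the barrier, counted from the reactant at its lowest located minimum, by 4.0 kcal/mol.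

The medium comes last, with two continuum treatments for each of two solvents. Going from the gas phase to a conductor-like polarizable continuum model of acetonitrile at B3LYP-D3(BJ)/def2-SVP, in electronic energy, lowers the barrier, counted from the reactant at its lowest located minimum, by 2.5 kcal/mol. For the second treatment of that solvent, going from the gas phase to the SMD (solvation model based on density) continuum model of acetonitrile at B3LYP-D3(BJ)/def2-SVP, in electronic energy, lowers the barrier, counted from the reactant at its lowest located minimum, by 1.6 kcal/mol. Turning to the other solvent, going from the gas phase to a conductor-like polarizable continuum model of toluene at B3LYP-D3(BJ)/def2-SVP, in electronic energy, lowers the barrier, counted from the reactant at its lowest located minimum, by 1.3 kcal/mol. With its second treatment, going from the gas phase to the SMD (solvation model based on density) continuum model of toluene at B3LYP-D3(BJ)/def2-SVP, in electronic energy, moves the barrier, counted from the reactant at its lowest located minimum, by 0.5 kcal/mol, which counts as about the same.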